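Let us put the step on the board: `Fc1ccc(OCc2nc(-c3ccc(Cl)cc3)c(C[CH:7]=[CH2:9])o2)c(c1C(=O)N)F.Fc1ccc([C:2]#[N+:1][O-:5])cc1>>c1cc(Cl)ccc1-c1nc(COc2c(F)c(c(cc2)F)C(N)=O)oc1C[C@H:7]1[CH2:9][C:2](=[N:1][O:5]1)c1ccc(F)cc1`. The forecaster's first thought was that the nitrile oxide would add across the terminal alkene of the allyl side chain. Read left to right, the step is a cycloaddition of a nitrile oxide to a terminal alkene. The forecaster was given the structures, the bonds that change, the method and what was asked, and no number.

We can read the new ring off the drawing. The product carries a five-membered ring that holds one oxygen and one nitrogen. C9-C2 and C7-O5 are the new bonds.

Now we follow the forecaster's thinking. The forecaster reasoned that the alkene was essentially unactivated. It thought the methylene link on C7 would leave little polarisation in the double bond. The forecaster judged the oxazole too remote to conjugate with that bond. The forecaster reasoned that the fluorine's donating and withdrawing effects would nearly cancel. The fluorophenyl nitrile oxide was thus expected to stay close to the parent aryl nitrile oxide.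

The two distances came next. The forecaster expected moderately asynchronous bond formation, with C9-C2 ahead of C7-O5. It reasoned that carbon-carbon bonding would be the main orbital interaction at this stage. It expected the C7-O5 contact to stay longer because the substituent on C7 would hinder closure and the oxygen end would be less advanced. It pictured an early transition state for a strongly exothermic step, and it put down a guess for each distance.

For the barrier, the forecaster reasoned from small model additions to simple alkenes. It expected the aryl rings and the amide of the large, flexible substrate to make dispersion and polar contacts with the incoming fluorophenyl ring. Those contacts should lower the transition state somewhat. It also assumed that the method would tend to avoid overestimating such a barrier. The forecaster concluded with one figure for the barrier.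

Now the calculation. The neural network potential OrbMol v2 provided the energies and coordinates. The potential imitates ωB97M-V with def2-TZVPD. Geometries and energies both include a correction from a small network taught on similar steps at the potential's target DFT level. Counting starts at the isolated molecules, with gas-phase electronic energy.

How high is the step? The calculation gives a barrier of 3.2 kcal/mol. The blind forecast of 10.5 kcal/mol for the barrier lies 7.3 kcal/mol over the calculated value. For the two sides of the drawn equation, we write down a -56.7 kcal/mol reaction energy between the isolated, relaxed molecules of the two sides. One initial conformer stands behind the barrier.

We turn to the transition state itself. GFN2-xTB gave both the charges and the Wiberg bond orders. The two new bonds show a bond order of 0.28 for C9-C2 at the saddle point and a bond order of 0.20 for C7-O5. Beside them stand a bond order of 1.68 for C9-C7, a bond order of 2.07 for C2-N1 and a bond order of 1.37 for N1-O5. As for charge, the substrate has given up electron density at the transition state, and the fluorophenyl nitrile oxide has taken up electron density at the saddle point.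

The distances finish the board. In the product we have C9-C2 measuring 1.51 Å at the path's product end and a C7-O5 distance of 1.44 Å in the path's last minimum. On the carbon side of the transition state we read a C9-C2 distance of 2.14 Å in the transition structure. The forecast of 2.25 Å for C9-C2 is 0.11 Å longer than the calculated value. The oxygen side gives C7-O5 at 2.28 Å at the saddle point. The guess of 2.47 Å for C7-O5 is 0.19 Å longer than the calculated value.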